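Here is the step as drawn: `N#C[C:7]1=[CH:5][CH:9]=[CH:3]CC1.COC(=O)[C:4]#[C:6]C(F)(F)F>>COC(=O)[C:4]1=[C:6](C(F)(F)F)[C@:7]2(C#N)CC[C@H:3]1[CH:9]=[CH:5]2`. Start with what sits on the reacting atoms. The ring of the first molecule carries a cyano group on C7, and C7 is double-bonded to C5. C5 is joined by a single bond to C9, and C9 is double-bonded to C3. C3 carries a hydrogen and no other group, and a chain of two methylene groups joins it to C7 to complete the ring. The second molecule is an alkyne with an ester group on C4 and a trifluoromethyl group on C6. As drawn, C7-C6 forms and C3-C4 forms. The carbon with the cyano group thus bonds to the carbon with the trifluoromethyl group, and C3 bonds to the carbon with the ester group. In the product, C5-C9 rises to a double bond, while C7-C5 and C9-C3 each drop to a single bond and C4-C6 drops from a triple to a double bond.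

The step drawn here, read from left to right, is a Diels-Alder reaction with an alkyne as the dienophile. Turning an acyl group about its bond to the alkyne carbon can give more than one saddle point, and only one of them is given here, so its barrier is not shown to be the lowest; in a check of twelve reactions of ester and ketone alkynes (b3lyp-d3bj with def2-svp, three starts each, one group turned) two or three were found, the next about as high as the lowest on ten.

The saddle point and the minima on both sides were optimised at B3LYP-D3(BJ)/def2-SVP in the gas phase. At the saddle point the reacting atoms form a ring of six atoms. Every other level here is a single-point calculation on those same structures. How high is the barrier at each level? What reaction energy does each level give? How far does each barrier stand from the one at the geometry's own level?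

To fix the terms, unless the sentence names something else, read every energy as electronic energy at B3LYP-D3(BJ)/def2-SVP in the gas phase and every barrier as measured from the separated molecules. The optimised structures themselves carry a barrier of 10.7 kcal/mol at B3LYP-D3(BJ)/def2-SVP in the gas phase, in electronic energy, above the separated molecules. Next come the two levels that share a functional, one basis set and then the other. The first of them yields a barrier of 13.5 kcal/mol at M06-2X/6-31G(d)//B3LYP-D3(BJ)/def2-SVP in the gas phase, in electronic energy, above the separated molecules. The second yields a barrier of 17.1 kcal/mol at M06-2X/def2-TZVP//B3LYP-D3(BJ)/def2-SVP in the gas phase, in electronic energy, above the separated molecules. One further functional remains, on the basis set of the geometry's own level. This last single point comes with a barrier of 9.7 kcal/mol at PBE0-D3(BJ)/def2-SVP//B3LYP-D3(BJ)/def2-SVP in the gas phase, in electronic energy, above the separated molecules.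

Now the product end of the step, against the starting molecules. The optimised structures carry a reaction energy of -53.4 kcal/mol at B3LYP-D3(BJ)/def2-SVP in the gas phase, in electronic energy, between the separate, relaxed molecules of the two sides. The first of the pair that shares a functional yields a reaction energy of -58.1 kcal/mol at M06-2X/6-31G(d)//B3LYP-D3(BJ)/def2-SVP in the gas phase, in electronic energy, between the separate, relaxed molecules of the two sides. The second yields a reaction energy of -50.8 kcal/mol at M06-2X/def2-TZVP//B3LYP-D3(BJ)/def2-SVP in the gas phase, in electronic energy, between the separate, relaxed molecules of the two sides. The last single point comes with a reaction energy of -63.1 kcal/mol at PBE0-D3(BJ)/def2-SVP//B3LYP-D3(BJ)/def2-SVP in the gas phase, in electronic energy, between the separate, relaxed molecules of the two sides.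

Back to the barriers, taking the levels in the same order. For the first of the pair, from B3LYP-D3(BJ)/def2-SVP to M06-2X/6-31G(d)//B3LYP-D3(BJ)/def2-SVP the barrier, counted from the separated molecules, rises by 2.8 kcal/mol; both barriers are in electronic energy in the gas phase. For the second, from B3LYP-D3(BJ)/def2-SVP to M06-2X/def2-TZVP//B3LYP-D3(BJ)/def2-SVP the barrier, counted from the separated molecules, rises by 6.4 kcal/mol; both barriers are in electronic energy in the gas phase. Finally, from B3LYP-D3(BJ)/def2-SVP to PBE0-D3(BJ)/def2-SVP//B3LYP-D3(BJ)/def2-SVP the barrier, counted from the separated molecules, moves by 1.0 kcal/mol: the two values count as about the same; both barriers are in electronic energy in the gas phase.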